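Start from the drawing, `C=[CH:6][CH2:1][NH:8]C(N)=O>>[H]/[C-:1]=[NH+:8]\C(N)=O.C=[CH2:6]`: in this allylurea, C1 is a methylene carbon with a vinyl group on one side, attached through C6, and N8 on the other, and N8 carries a hydrogen and the carbonyl carbon of the urea group, whose other nitrogen is an amino group. The steps of one class all share one pattern of changing bonds between the same elements; in this step a carbon-hydrogen bond forms, a carbon-carbon bond breaks, a carbon-hydrogen bond breaks and a carbon-nitrogen single bond becomes a double bond; the members are steps that start from one molecule, taken from two public data sets and computed anew. Of a structure only the changing bonds, and which of them have an atom in common, decide on membership; 10 non-hydrogen atoms is the largest member's size. Now the step in labels. H1 starts as one of the two hydrogens on C1 and ends on C6. C6 is the inner vinyl carbon, with a hydrogen of its own and a double bond to the terminal methylene. The C6-H1 bond forms and the C1-H1 bond breaks. The C1-C6 bond breaks in the same step, and that cuts the one molecule into two. C1-N8 rises to a double bond. At the saddle point, three of the four named atoms form a ring: C1, C6 and H1, with N8 outside it. One product is ethene, `C=[CH2:6]`, where C6 bears the former H1 in place of C1. The other is `[H]/[C-:1]=[NH+:8]\C(N)=O`, and what is new in it is the C1-N8 double bond, with a formal negative charge on C1, which now bears a single hydrogen, and a formal positive charge on N8. Measured from the minimum at the reactant end of the path, the two barriers share one level, B3LYP-D3(BJ)/def2-SVP in the gas phase, which also gave geometries and harmonic frequencies; in this class one molecule passes through the saddle point. A barrier with zero-point energy is the electronic barrier plus the change in the energy that vibrations retain at absolute zero. The electronic barrier of this step, 83.2 kcal/mol, becomes 78.4 kcal/mol with zero-point energy: the correction amounts to -4.8 kcal/mol. Four in five of 89 counted steps of the class show a correction from -5.6 kcal/mol to -4.2 kcal/mol, median -5.0 kcal/mol; this step's correction lies inside that range. With 5.0 kcal/mol taken off, the electronic barrier met the barrier with zero-point energy within 0.8 kcal/mol in at least four of five counted steps; the same serves for a further step of the class. On this step the rule predicts 78.2 kcal/mol, the calculation finds 78.4 kcal/mol, 0.2 kcal/mol away, inside the margin.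

How often such an estimate holds was counted on some computed cases of the class; for further cases it may hold less often.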